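Problem: for `OC[OH:8].C[CH2:9]C>>C[CH:9](C)[O:8]CO.[H][H]`, how high is the barrier, and where between the two sides does the transition state stand?

The saddle point and the energies are the RGD1 data set's: electronic energies at B3LYP-D3/TZVP in the gas phase, each side as the set optimised it, each molecule on its own. The set assigned the saddle point to this reaction with a trained classifier and reports no path followed from it at a DFT level. Bond orders (Wiberg, IAO basis) and IAO charges are ours, at B3LYP-D3(BJ)/def2-SVP on the set's geometries.

Solution. The reactants are `OC[OH:8]` and `C[CH2:9]C`, and the products are `C[CH:9](C)[O:8]CO` and `[H][H]`. Reading the drawn structures, O8 carries H8 in the diol and C9 carries H9 in the alkane. Two bonds break, O8-H8 and C9-H9. Two new bonds appear in the products, O8-C9 and H8-H9. The four reacting atoms make a ring of four atoms at the saddle point.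

From the structures alone the forecaster reasoned that a four-centre loss of dihydrogen should be very costly, since neither the old nor the new bonds would be well developed in such a ring. It reasoned that the two methyl groups on C9 should ease the cost somewhat. The forecaster expected the hydrogen-hydrogen contact to be only slightly stretched beyond that of dihydrogen, because hydrogen transfer was thought to run ahead. The forecaster expected the oxygen-carbon contact to be much longer than an ether bond.

The first question is the height. The calculation gives a barrier above the separate reactants that comes to 99.5 kcal/mol. On the barrier: the blind forecast of 88.0 kcal/mol for the barrier came out 11.5 kcal/mol too low. For the balance of the two sides the calculation gives a reaction energy of 21.3 kcal/mol. For the way back it gives a reverse barrier above the separate products that comes to 78.1 kcal/mol.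

The second question is the geometry of the ring. The calculation gives lengths of 0.89 Å for H8-H9 and 2.44 Å for O8-C9 and 2.08 Å for C9-H9 and 1.40 Å for O8-H8 at the transition state. On the hydrogen pair: the forecast of 1.00 Å for H8-H9 came out 0.11 Å too long, which counts as a hit. On the ring closure: the forecast of 1.90 Å for O8-C9 came out 0.54 Å too short.

The third question is how far the bonds have changed. In bond orders, the bond order of O8-C9 at the transition state, 0.31, is smaller than that of H8-H9, 0.62. For the four bonds as a group, on average the four forming and breaking bonds stand at 62% of their change in bond order at the transition state, and the transition state is late.

Answer: a barrier of 99.5 kcal/mol above the separate reactants at B3LYP-D3/TZVP; a late transition state.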